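`[Br:1][C:5][Br:3].C1CC1[SiH3:7]`

Two bonds to make, C5-Si7 and C5-H7, and one to break, Si7-H7, in this reaction: `[Br:1][C:5][Br:3].C1CC1[SiH3:7]>>C1CC1[SiH2:7][CH:5]([Br:1])[Br:3]`. On the left stands `[Br:1][C:5][Br:3]`, a carbon atom C5 that holds two bromine atoms, Br1 and Br3, and no other atom. Beside it stands `[SiH3:7]C1CC1`, which carries a three-membered carbon ring. Its silicon, Si7, is bonded to that ring and to three hydrogens, and H7 is one of them. On the right stands `[Br:1][CH:5]([Br:3])[SiH2:7]C1CC1`, where C5 holds Br1, Br3, the former H7 and Si7, and Si7 keeps the ring and two hydrogens. So H7 leaves Si7 for C5, and C5 also ends up bonded to Si7 itself. Br1 and Br3 stay on C5 from left to right. Si7 starts with H7 and ends with C5 in its place.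

The step drawn here, read from left to right, is an insertion of a singlet carbene into the Si-H bond of a hydrosilane.

For these notes, energies are given in electronic energy at B3LYP-D3(BJ)/def2-SVP in the gas phase and a barrier is counted from the complex of the two partners, unless something else is named. Throughout, bond orders are Wiberg bond orders in the IAO basis. Three things to pin down along the way: where the transition state lies, how high it stands, and how far its bonds have come.

Going along the path from the reactant end, the bonds to read are C5-Si7, C5-H7 and Si7-H7, the same three at each stop. For these three, at 26% of the stretch of the path in which the bonds change, the electronic energy at B3LYP-D3(BJ)/def2-SVP in the gas phase is 1.9 kcal/mol above the complex of the two partners, with C5-Si7 at 2.61 Å (bond order 0.16), C5-H7 at 2.21 Å (0.09), Si7-H7 at 1.51 Å (0.84).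

Where does the transition state lie on this stretch? 49% of the stretch of the path in which the bonds change lies before the transition state. How high is it? The optimised path has a barrier of 2.8 kcal/mol above the complex of the two partners, in electronic energy at B3LYP-D3(BJ)/def2-SVP in the gas phase. Next to that stands a barrier of 3.6 kcal/mol above the complex of the two partners, in electronic energy at ωB97M-V/def2-TZVP//B3LYP-D3(BJ)/def2-SVP in the gas phase.

Is this transition state early or late, going by how far the three bonds have come? Early or late is judged here by the bond orders: on average the three forming and breaking bonds have come 27% of their way at the transition state (early under 40%, late over 60%), which makes it early; the place on the way, in per cent of the stretch, is a second measure. For H7 in particular, at the transition state, Si7-H7 and C5-H7 are about equally far along. The path runs in one stage.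

How do C5-H7, Si7-H7 and C5-Si7 stand on the far side of the transition state, near the end of the stretch? At 97% of the stretch of the path in which the bonds change, the electronic energy at B3LYP-D3(BJ)/def2-SVP in the gas phase is 39.0 kcal/mol below the complex of the two partners, with C5-Si7 at 2.06 Å (bond order 0.76), C5-H7 at 1.11 Å (0.93), Si7-H7 at 2.13 Å (0.03).

The path goes on beyond the point at 97% of that stretch: the energy there is still 42.2 kcal/mol above the minimum at the product end of the path. The step as drawn has a reaction energy that comes to -81.2 kcal/mol between the minima at the two ends of the path, in electronic energy at B3LYP-D3(BJ)/def2-SVP in the gas phase.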